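`CC(=O)[N-:1]/[N+:5](C)=[N:2]/C(F)(F)F.FC(F)[C:6]#[CH:7]>>CC(=O)[N:1]1[N:5](C)[N:2](C(F)(F)F)[CH:7]=[C:6]1C(F)F`

`CC(=O)[N-:1]/[N+:5](C)=[N:2]/C(F)(F)F.C[C:6]#[CH:7]>>CC(=O)[N:1]1[N:5](C)[N:2](C(F)(F)F)[CH:7]=[C:6]1C`

Read from left to right, both reactions drawn here are of one class: each is a 1,3-dipolar cycloaddition of an azimine to an alkyne.

Both reactions start from the same azimine, an open chain of three nitrogens: N1, N5 and N2. N1 carries an acetyl group and the formal negative charge. N5, in the middle, carries a methyl group and the formal positive charge. N2 carries a trifluoromethyl group and is joined to N5 by a double bond. The other molecule is a terminal alkyne, with C7 as the end carbon that bears a hydrogen and C6 as the inner carbon.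

Two bonds form in each reaction: N2-C7 and N1-C6. No bond breaks as drawn. N2-N5 drops to a single bond, and C7-C6 drops from a triple to a double bond.

One group is changed, and it stands on C6. In the difluoromethyl member C6 bears a difluoromethyl group, and in the methyl member it bears a methyl group. Either way the group sits directly on a reacting atom, one that gains a new bond to N1.

Each product is a neutral five-membered ring made of N1, N5, N2, C7 and C6, with three nitrogens in a row and a carbon-carbon double bond between C7 and C6. N1 keeps its acetyl group, N5 its methyl group and N2 its trifluoromethyl group, and C7 keeps its hydrogen.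

No lower barrier is named where the two lie within 1.0 kcal/mol; the zero of both barriers is the separated molecules; both levels use one set of geometries, optimised at B3LYP-D3(BJ)/def2-SVP; electronic energy and the gas phase apply to every barrier here.

At B3LYP-D3(BJ)/def2-SVP the barrier is 3.6 kcal/mol for the difluoromethyl member and 7.3 kcal/mol for the methyl member: the two lie 3.7 kcal/mol apart, and the difluoromethyl member has the lower barrier.

At ωB97M-V/def2-TZVP the calculation gives 9.7 kcal/mol for the difluoromethyl member and 13.9 kcal/mol for the methyl member; the difluoromethyl member's is the lower by 4.2 kcal/mol.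

Between B3LYP-D3(BJ)/def2-SVP and ωB97M-V/def2-TZVP the two barriers move by +6.1 kcal/mol (the difluoromethyl member) and +6.6 kcal/mol (the methyl member): the gap (the methyl member's barrier less the difluoromethyl member's) goes from +3.7 kcal/mol to +4.2 kcal/mol and so moves by 0.5 kcal/mol.

Across 354 counted pairs of 297 reactions in this class, the same change of level moves a barrier by 6.0 kcal/mol in the median and a pair's gap by 0.5 kcal/mol, sizes without sign; eight of ten gaps move by 1.6 kcal/mol or less; 213 of the pairs have a gap that is called at B3LYP-D3(BJ)/def2-SVP: at ωB97M-V/def2-TZVP the order is kept in 187 of these, turned round in 1 and too close to call in 25; this pair is one of those counted.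

As for a further pair of this class, the gap at B3LYP-D3(BJ)/def2-SVP carries over to ωB97M-V/def2-TZVP as it is, within 1.6 kcal/mol in eight cases of ten; a barrier by itself moves by 6.0 kcal/mol in the median, at least twice as far as a gap (0.5 kcal/mol); these numbers are on the change of level alone, not on how true either level is.

This pair's gap moves by 0.5 kcal/mol, within the allowance of 1.6 kcal/mol; the difluoromethyl member has the lower barrier at B3LYP-D3(BJ)/def2-SVP and at ωB97M-V/def2-TZVP alike: the order holds.

How often such an estimate holds was counted on some computed cases of the class; for further cases it may hold less often.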